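Which bonds have to be made and broken in `COC(=O)[CH:6]=[N+:2]=[N-:7].C/[N:5]=[CH:1]/CC(F)F>>COC(=O)[C@@H:6]1[N:2]=[N:7][N:5](C)[C@@H:1]1CC(F)F`?

As drawn, from left to right, this step is a 1,3-dipolar cycloaddition of a diazo compound to an imine.

Two bonds have to be made: C6-C1 and N7-N5. No pair of atoms joined on the left comes apart on the right, so no bond breaks outright. C6-N2 drops to a single bond, and C1-N5 drops to a single bond. N2-N7 is drawn as a double bond on both sides of the arrow.

What does the diazo compound bring to these bonds? It brings a chain of three atoms, C6, N2 and N7, linked by two double bonds. N2 in the middle bears a formal positive charge, and N7 at the end bears a formal negative charge. C6 at the other end bears one hydrogen and a methyl ester group, attached through the carbonyl carbon of the ester.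

What does the imine bring? It brings one carbon-nitrogen double bond, C1-N5, and it is uncharged as drawn. N5 bears a methyl group. C1 bears one hydrogen and a two-carbon chain: a methylene group, then a terminal carbon with two fluorines and one hydrogen.

Which atoms join? The two ends of the diazo chain bond to the two atoms of the imine: C6 to C1, and N7 to N5. The methyl ester group and the fluorinated chain stand on neither of the nitrogens that take part.

What is new in the product? A ring now runs through C6, N2, N7, N5 and C1, closed by the two new bonds, with a nitrogen-nitrogen double bond inside it. The product bears no formal charge. C6 and C1 are now stereocentres, each drawn with a definite configuration, and N5 bears three single bonds, one of them to its methyl group.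

Counted from the separated molecules; in this class two molecules meet at the saddle point; all at B3LYP-D3(BJ)/def2-SVP, geometries and harmonic frequencies too, as ideal gases at 298.15 K and 1 atm each. Added here are the changes in zero-point energy and thermal enthalpy and the entropy term, which is minus the temperature times the change in entropy. In electronic energy 18.2 kcal/mol, in free energy 33.2 kcal/mol: this reaction's correction comes to +15.0 kcal/mol. The entropy term alone comes to +14.2 kcal/mol: at the saddle point two molecules move as one unit, and free motion has turned into vibration. 54 reactions counted for the class: a median correction of +14.7 kcal/mol, four in five between +13.8 kcal/mol and +15.8 kcal/mol; here it lies inside that range. For a further reaction of the class: its electronic barrier plus 14.7 kcal/mol, margin 1.1 kcal/mol: enough in at least four of five counted reactions. Here: 32.9 kcal/mol by the sum, 33.2 kcal/mol by the calculation: 0.3 kcal/mol apart, inside the margin.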